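Bonds in `C[N+:5](=[CH2:3])[N-:9]C(=O)C(F)(F)F.[CH:1]#[CH:7]>>C[N:5]1[CH2:3][CH:1]=[CH:7][N:9]1C(=O)C(F)(F)F`: C3-C1 and N9-C7 form, C3-N5 drops to a single bond, C1-C7 drops to a double bond, and nothing breaks outright. Now the two molecules, for my own reference. One is an open chain of three reacting-end atoms, C3, N5 and N9, neutral overall but drawn with two formal charges. N5 holds the positive charge; it carries a methyl group and is double-bonded to C3, a methylene end with two hydrogens. N9 holds the negative charge; it is singly bonded to N5 and to a carbonyl carbon, and that carbonyl carbon bears a trifluoromethyl group. N9 has no hydrogen. The other molecule is ethyne, nothing but C1 and C7 joined by a triple bond, with one hydrogen on each. Worth noting: neither alkyne carbon has a substituent. What is new in the product is a five-membered ring with two neighbouring nitrogens and one carbon-carbon double bond. Both formal charges are gone, N5 and N9 are neutral ring nitrogens, C3 is a ring methylene, and C1 and C7 are the alkene carbons.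

30 reactions that we have computed ourselves make up a card (the numbers of one class's reactions, counted together) of this reaction's class: each is, as drawn, a 1,3-dipolar cycloaddition of an azomethine imine to an alkyne; without exception they pair an azomethine imine with ethyne or a disubstituted alkyne. Electronic energies throughout, at ωB97M-V/def2-TZVP//B3LYP-D3(BJ)/def2-SVP in the gas phase; barriers are measured from the separated molecules. The card's barriers have a median of 11.4 kcal/mol; eight of ten lie between 8.5 kcal/mol and 13.8 kcal/mol. On its own members, one left out at a time, the card's estimate errs by 1.9 kcal/mol on the mean and stays within two kcal/mol for 53% of them. Estimated from the other members alone, this reaction's barrier is 11.5 kcal/mol. The calculation on this reaction itself puts the barrier at 10.2 kcal/mol. This barrier lies inside the span in which eight of ten of the card's barriers lie. The estimate stands 1.3 kcal/mol too high, which is smaller than the 1.9 kcal/mol that the card errs by on the mean. At the saddle point, C3-C1 measures 2.11 Å to 2.28 Å in eight of ten of the card's reactions, 2.17 Å by the card's estimate and 2.12 Å in the calculation; N9-C7 measures 2.30 Å to 2.55 Å in eight of ten of the card's reactions, 2.39 Å by the card's estimate and 2.41 Å in the calculation.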